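`CO[C@@H:3]1[CH2:9][C:7](C(F)(F)F)=[N:8]1`

C9-C3, C9-C7, N8-C3 and C7-N8: those four bonds are the ones you have to follow in `CO[C@@H:3]1[CH2:9][C:7](C(F)(F)F)=[N:8]1>>CO/[CH:3]=[N:8]\[C:7](C(F)(F)F)=[CH2:9]`. The step drawn here, read from left to right, is a four-electron ring opening of a 1-azetine.

What are you looking at on the left? The reactant is a four-membered ring with one nitrogen and three carbons in it. Read round it and you have C3, C9, C7 and N8, with N8 joined again to C3. What does each of these atoms carry? C3 is a saturated carbon with a hydrogen and a methoxy group, and it is the one stereocentre drawn in the molecule. C9 is a methylene carbon between C3 and C7, with its two hydrogens and nothing else. C7 carries the trifluoromethyl group and stands in the one double bond of the ring, C7-N8. N8 has no substituent of its own: its two neighbours are C7 and C3.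

Now, what has to change? Every bond of the ring is on your list, but only one of them breaks, and no bond forms between atoms that were apart. C9-C3 breaks. C9-C7 rises to a double bond. N8-C3 rises to a double bond. C7-N8 drops to a single bond. No bond to the methoxy group or to the trifluoromethyl group is on the list.

And what do you have on the right? An open chain, with no ring left and two new double bonds. C9 is now a terminal methylene on C7, and C3, still bearing its methoxy group and hydrogen, is double-bonded to N8 and is no longer a stereocentre.

Counted from the reactant at its lowest located minimum; in this class one molecule passes through the saddle point; all at B3LYP-D3(BJ)/def2-SVP, geometries and harmonic frequencies too, as an ideal gas at 298.15 K and 1 atm. Added here are the changes in zero-point energy and thermal enthalpy and the entropy term, which is minus the temperature times the change in entropy. In electronic energy 33.8 kcal/mol, in free energy 32.2 kcal/mol: this reaction's correction comes to -1.6 kcal/mol. Four in five of 329 counted reactions of the class show a correction from -2.4 kcal/mol to -1.1 kcal/mol, median -1.6 kcal/mol; here it lies inside that range. Among these reactions a correction of -1.6 kcal/mol brought the electronic barrier to the one in free energy, within a margin of 0.8 kcal/mol, in at least four cases in five. Here: 33.8 kcal/mol less 1.6 kcal/mol leaves 32.2 kcal/mol, against 32.2 kcal/mol computed: 0.0 kcal/mol apart, inside the margin.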